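The question is how high the barrier of this one saddle point stands at each level of theory, and what each level does to it when set against the level of the geometry.

In `C[c:8]1[n:7][n:9][n:4](-c2ccc(C3CCC3)cc2)[n:3]1>>C[C:8]#[N+:3][N-:4]c1ccc(C2CCC2)cc1.[N:7]#[N:9]` two bonds have to break, C8-N7 and N4-N9, and no new bond has to be made. As drawn, from left to right, this step is a loss of dinitrogen from a 2,5-disubstituted tetrazole to a nitrile imine.

The reactant `C[c:8]1[n:7][n:9][n:4](-c2ccc(C3CCC3)cc2)[n:3]1` is a five-membered ring of C8 and the four nitrogen atoms N7, N9, N4 and N3, with a methyl group on C8 and a para-cyclobutylphenyl group on N4. With C8-N7 and N4-N9 broken, N7 and N9 leave the ring as `[N:7]#[N:9]`. What remains is the open chain `C[C:8]#[N+:3][N-:4]c1ccc(C2CCC2)cc1`: the methyl group on C8, then N3 with a formal positive charge, then N4 with a formal negative charge and the aryl ring. C8-N3 is drawn there as a triple bond, and N9-N7 is drawn as a triple bond in the other product.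

Two things are open. How much energy does the saddle point between these structures need, level by level? And how much energy separates the two sides?

The saddle point and the minima on both sides were optimised at B3LYP-D3(BJ)/def2-SVP, and every other level is a single point on those geometries. The level is B3LYP-D3(BJ)/def2-SVP in the gas phase and the energies are given in electronic energy, unless something else is named; a barrier is counted from the reactant at its lowest located minimum.

The shifts come ahead of the barriers. Start with the two levels whose names open like that of the geometry's own level. For the first of them, set against B3LYP-D3(BJ)/def2-SVP, B3LYP/6-31G(d)//B3LYP-D3(BJ)/def2-SVP moves the barrier, counted from the reactant at its lowest located minimum, by 0.7 kcal/mol, which counts as about the same, both in electronic energy in the gas phase. For the second, set against B3LYP-D3(BJ)/def2-SVP, B3LYP-D3(BJ)/def2-TZVP//B3LYP-D3(BJ)/def2-SVP lowers the barrier, counted from the reactant at its lowest located minimum, by 3.2 kcal/mol, both in electronic energy in the gas phase.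

Now come the three levels with another functional in their names. For the first of these, set against B3LYP-D3(BJ)/def2-SVP, M06-2X/6-31G(d)//B3LYP-D3(BJ)/def2-SVP raises the barrier, counted from the reactant at its lowest located minimum, by 8.7 kcal/mol, both in electronic energy in the gas phase. For the second, set against B3LYP-D3(BJ)/def2-SVP, PBE0-D3(BJ)/def2-TZVP//B3LYP-D3(BJ)/def2-SVP raises the barrier, counted from the reactant at its lowest located minimum, by 6.4 kcal/mol, both in electronic energy in the gas phase. For the third, set against B3LYP-D3(BJ)/def2-SVP, ωB97M-V/def2-TZVP//B3LYP-D3(BJ)/def2-SVP raises the barrier, counted from the reactant at its lowest located minimum, by 7.8 kcal/mol, both in electronic energy in the gas phase.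

With the shifts told, how high is the barrier itself at each level? With the saddle point and the minima on both sides kept as optimised at B3LYP-D3(BJ)/def2-SVP, the barrier in electronic energy above the reactant at its lowest located minimum in the gas phase comes to 39.5 kcal/mol at B3LYP-D3(BJ)/def2-SVP, 38.9 kcal/mol at B3LYP/6-31G(d), 36.3 kcal/mol at B3LYP-D3(BJ)/def2-TZVP, 48.3 kcal/mol at M06-2X/6-31G(d), 45.9 kcal/mol at PBE0-D3(BJ)/def2-TZVP and 47.4 kcal/mol at ωB97M-V/def2-TZVP.

Now the second open question, taken in the same order of levels as the barriers. Starting from the level of the geometries, the step carries a reaction energy of 22.2 kcal/mol in electronic energy between the separate, relaxed molecules of the two sides at B3LYP-D3(BJ)/def2-SVP in the gas phase. The two levels named like it come to a reaction energy of 20.3 kcal/mol in electronic energy between the separate, relaxed molecules of the two sides at B3LYP/6-31G(d)//B3LYP-D3(BJ)/def2-SVP in the gas phase and a reaction energy of 15.8 kcal/mol in electronic energy between the separate, relaxed molecules of the two sides at B3LYP-D3(BJ)/def2-TZVP//B3LYP-D3(BJ)/def2-SVP in the gas phase. The three remaining levels come to a reaction energy of 26.3 kcal/mol in electronic energy between the separate, relaxed molecules of the two sides at M06-2X/6-31G(d)//B3LYP-D3(BJ)/def2-SVP in the gas phase, a reaction energy of 27.7 kcal/mol in electronic energy between the separate, relaxed molecules of the two sides at PBE0-D3(BJ)/def2-TZVP//B3LYP-D3(BJ)/def2-SVP in the gas phase and a reaction energy of 23.3 kcal/mol in electronic energy between the separate, relaxed molecules of the two sides at ωB97M-V/def2-TZVP//B3LYP-D3(BJ)/def2-SVP in the gas phase.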